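`COc1ccc([C:1]2=[CH:10][C:3](=[O:5])[C:9](=[O:4])[O:8]2)cc1>>COc1ccc([C:1]([CH:10]=[C:3]=[O:5])=[O:8])cc1.[C-:9]#[O+:4]`

`Cl[C:1]1=[CH:10][C:3](=[O:5])[C:9](=[O:4])[O:8]1>>Cl[C:1]([CH:10]=[C:3]=[O:5])=[O:8].[C-:9]#[O+:4]`

One class holds both reactions shown: taken from left to right as drawn, either one is a loss of carbon monoxide from a furan-2,3-dione to an alpha-oxoketene.

One group on C1 is the single change between the two structures: the 4-methoxyphenyl member has a 4-methoxyphenyl ring there, the chloro member a chlorine atom. On the left-hand side of each reaction stands one molecule, a five-membered ring of C1, C10, C3, C9 and O8. C1 and C10 share a double bond, O5 is the carbonyl oxygen on C3, O4 is the carbonyl oxygen on C9, and O8 bridges C9 and C1. On the right-hand side stand two molecules and no furandione ring: an open chain running O8, C1, C10, C3, O5, and carbon monoxide, made of C9 and O4. Two ring bonds are gone in both reactions, O8-C9 and C9-C3, which leaves C9 bonded to O4 alone. O8-C1 rises to a double bond, C3-C10 rises to a double bond, and C10-C1 drops to a single bond. C9-O4, double on the left, is a triple bond on the right, with a formal charge on each of its two atoms. The changed group sits directly on C1 on both sides, an atom whose bonds change: a ring carbon on the left, the carbonyl carbon of the chain on the right. C1 is next to O8, one end of a broken bond. In the 4-methoxyphenyl member, the methoxy group stands at the para position of the ring, opposite the bond to C1.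

The four numbers rest on the structures optimised at B3LYP-D3(BJ)/def2-SVP, on which the harmonic frequencies are computed at the same level; one definition serves both members: right-hand side less left-hand side, taken between the separate, relaxed molecules of the two sides; the level B3LYP-D3(BJ)/def2-SVP and the gas phase are common to the four reaction energies; two reaction energies within 1.0 kcal/mol of each other are too close to call; otherwise the more negative one is named as the lower; free energy is meant at 298.15 K, with each molecule as an ideal gas at 1 atm; one molecule ends as two in both reactions: translation and rotation are gained at the cost of vibration, a gain of entropy that the free energy counts and the electronic energy does not. In electronic energy the 4-methoxyphenyl member shows a reaction energy of 23.5 kcal/mol, the chloro member one of 7.3 kcal/mol; the two differ by 16.2 kcal/mol, with the chloro member the lower. Taken in free energy, the reaction energy is 7.4 kcal/mol in the 4-methoxyphenyl member's case and -8.2 kcal/mol in the chloro member's: the chloro member is lower in reaction energy by 15.6 kcal/mol. On paper, the chloro member's reaction forwards and the 4-methoxyphenyl member's backwards add up to an exchange, whose energy is the chloro member's reaction energy less the 4-methoxyphenyl member's. The shifts from electronic energy to free energy are -16.1 kcal/mol (the 4-methoxyphenyl member) and -15.5 kcal/mol (the chloro member): the difference goes from -16.2 kcal/mol to -15.6 kcal/mol, a change of 0.6 kcal/mol. Within the class (387 counted pairs from 281 reactions), by size, reaction energies shift by 15.7 kcal/mol in the median and differences change by 0.3 kcal/mol; eight in ten differences change by no more than 0.6 kcal/mol; ranking is possible in electronic energy for 227 pairs: in free energy the ranking comes out the same in 219, opposite in none, too close to call in 8; this pair is one of the pairs counted for the class. In the case of one more pair from this class, estimate the difference in free energy by the one in electronic energy; eight times out of ten the two lie within 0.6 kcal/mol; the lower member stays the lower in 219 of 227 pairs that can be ranked; for a single reaction energy the median shift is 15.7 kcal/mol: at least twice a difference's 0.3 kcal/mol; what is measured is the change of the kind of energy, not the error of the harmonic treatment. The rule, applied to this pair, misses by 0.6 kcal/mol, within the 0.6 kcal/mol allowed; the ranking is the same both times: the chloro member lies lower in electronic energy and in free energy.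

How often such an estimate holds was counted on some computed cases of the class; for further cases it may hold less often.

On the same geometries the more reliable ωB97M-V/def2-TZVP gives electronic reaction energies of +15.1 kcal/mol for the 4-methoxyphenyl member and +1.8 kcal/mol for the chloro member.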